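A: Start with the drawing. In `C/[CH:9]=[CH:1]/[CH2:8][CH2:4]/[CH:5]=[CH:7]/[N+](=O)[O-]` a methyl group sits on C9 and a nitro group sits on C7. C9 is double-bonded to C1, C7 is double-bonded to C5, and both alkenes are drawn trans. C8 and C4 are the two methylene carbons that link the alkenes.

B: Which bonds have to change to reach the product?

A: C9-C7 forms as a new bond, joining the carbon with the methyl group to the carbon with the nitro group. C8-C4 breaks. C1-C8 rises to a double bond, and so does C4-C5. C9-C1 drops to a single bond, and so does C5-C7. Written out with labels, the step is `C/[CH:9]=[CH:1]/[CH2:8][CH2:4]/[CH:5]=[CH:7]/[N+](=O)[O-]>>C[C@H:9]([CH:1]=[CH2:8])[C@@H:7]([N+](=O)[O-])[CH:5]=[CH2:4]`.

B: Then where is the fork?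

A: The same bonds change on both paths. The paths go by the shape of the transition state, where the reacting atoms form a ring of six atoms: boat on one path, chair on the other. The boat path ends in `[CH2:8]=[CH:1][C@@H:9](C)[C@H:7]([CH:5]=[CH2:4])[N+](=O)[O-]`, the chair path in `[CH2:8]=[CH:1][C@H:9](C)[C@H:7]([CH:5]=[CH2:4])[N+](=O)[O-]`, and these two products differ at C9 as drawn.

B: What would one expect from the structures alone?

A: The forecaster reasoned that an open chain with no ring constraints would prefer the chair. It thought that the chair would stagger the two fragments. It argued that the boat would bring eclipsing of the developing pi systems and a repulsion between C1 and C5.

B: And the methyl and nitro groups?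

A: The forecaster thought that they would change this picture little, and that any effect on the barrier would apply to both shapes about equally. It thought that the nitro group might disfavour the boat slightly further by nearing the hydrogen on C1. The forecaster expected that the chair path would have the lower barrier, and it guessed the size of the gap between the two paths.

B: Now the barriers.

A: Barriers are counted from the reactant at its lowest located minimum; unless something else is named they are given in electronic energy, in the gas phase, at ωB97M-V/def2-TZVP//B3LYP-D3(BJ)/def2-SVP. The blind forecast that the chair path would have the lower barrier holds: the barrier in electronic energy above the reactant at its lowest located minimum at ωB97M-V/def2-TZVP//B3LYP-D3(BJ)/def2-SVP in the gas phase on the boat path, 44.9 kcal/mol, is higher than that on the chair path, 37.3 kcal/mol.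

B: And the size of the gap?

A: The blind forecast of 6.0 kcal/mol for the gap by which the chair path would lie below the other, both barriers taken in electronic energy above the reactant at its lowest located minimum at ωB97M-V/def2-TZVP//B3LYP-D3(BJ)/def2-SVP in the gas phase, came out 1.6 kcal/mol too small, which counts as a hit.

B: Where does that leave the two paths?

A: The chair path is favoured over the boat path, of the paths computed: the barrier in electronic energy above the reactant at its lowest located minimum at ωB97M-V/def2-TZVP//B3LYP-D3(BJ)/def2-SVP in the gas phase of the chair path lies 7.6 kcal/mol below that of the boat path.

B: What do the two transition states look like?

A: Begin with the boat path. By bond order is meant the Wiberg bond order in the IAO basis, at B3LYP-D3(BJ)/def2-SVP. On this path, C9-C7 has covered 33% of the way to its product bond order at the boat transition state, and C8-C4 has covered 70% of the way to its product bond order. At the boat transition state, C9-C7 is less advanced than C8-C4.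

B: And the chair path?

A: There, C9-C7 has covered 42% of the way to its product bond order at the chair transition state, and C8-C4 has covered 64% of the way to its product bond order.

B: Set the two paths side by side, taking the forming and the breaking bond as a pair.

A: The mean share of their change in bond order that the two forming and breaking bonds have made at the boat transition state, 52%, and that at the chair transition state, 53%, are about the same.

B: How evenly is the change shared between the two bonds?

A: The synchronicity at the chair transition state, 0.80, is larger than that at the boat transition state, 0.63.

B: Where do the transition states stand along the paths?

A: The transition state is central in both paths.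

B: What about the two products, measured against the reactant?

A: The reaction energy in electronic energy between the separate, relaxed molecules of the two sides at ωB97M-V/def2-TZVP//B3LYP-D3(BJ)/def2-SVP in the gas phase on the boat path, 0.9 kcal/mol, and that on the chair path, 1.2 kcal/mol, are about the same.

B: And the barriers at the level of the geometries?

A: The barrier in electronic energy above the reactant at its lowest located minimum at B3LYP-D3(BJ)/def2-SVP in the gas phase on the boat path, 36.2 kcal/mol, is higher than that on the chair path, 30.4 kcal/mol.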